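Let us begin at the reactant end of the path, before any bond has started to change. Two separate molecules lie in front of you, and the reaction reads `Fc1cccc([C:4]([CH:8]=[C:6]=[O:2])=[O:1])c1.C[C:3](C(F)(F)F)=[O:9]>>C[C@:3]1(C(F)(F)F)[O:1][C:4](c2cccc(F)c2)=[CH:8][C:6](=[O:2])[O:9]1`. The step drawn here, read from left to right, is a [4+2] cycloaddition of an alpha-oxoketene with a carbonyl compound to a 1,3-dioxin-4-one.

What is the first molecule? Look at `Fc1cccc([C:4]([CH:8]=[C:6]=[O:2])=[O:1])c1`. A chain of three carbons runs through it: C4, C8 and C6. C4 is a ketone carbon, double-bonded to O1. C8 bears one hydrogen and is double-bonded to C6, and C6 is double-bonded to O2, so C8, C6 and O2 make up the ketene unit. C4 also carries a phenyl ring, and that ring has a fluorine atom meta to C4.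

And the other molecule? `C[C:3](C(F)(F)F)=[O:9]` is a ketone too. C3 is its carbonyl carbon, double-bonded to O9, and C3 carries a methyl group and a trifluoromethyl group.

Which atoms have to meet? Compare both of these with the product, `C[C@:3]1(C(F)(F)F)[O:1][C:4](c2cccc(F)c2)=[CH:8][C:6](=[O:2])[O:9]1`. O1 is now attached to C3, and O9 is now attached to C6, so two bonds form: O1-C3 and C6-O9. The product holds a six-membered ring. Walk round it and you pass C3, O1, C4, C8, C6 and O9, then C3 again.

What becomes of the double bonds you started with? O1-C4 drops to a single bond, C3-O9 drops to a single bond, and C8-C6 drops to a single bond. C4-C8 rises to a double bond. No bond breaks in this step. O2 is attached to C6 on both sides of the arrow, as a carbonyl oxygen.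

What do the reacting atoms bear? C3 keeps its methyl and trifluoromethyl groups, and with O1 and O9 it now has four different substituents; the product is drawn with one configuration at this carbon. C4 keeps the fluorinated phenyl ring. C8 keeps its single hydrogen as its only substituent. C6 bears no carbon group beyond C8, only its two oxygens, O2 and O9. The fluorine atom stays on the phenyl ring, meta to C4.

A bond's progress is the share made of its change in Wiberg bond order from end to end of the path; the energies, electronic, in the gas phase, at B3LYP-D3(BJ)/def2-SVP, count from the complex of the two partners. 5.2 kcal/mol is the barrier, -23.7 kcal/mol the reaction energy. The saddle point has O1-C3 at 2.05 Å (bond order 0.24) and C6-O9 at 2.05 Å (bond order 0.22). The 91 steps of its class, computed alike, have a median of 24% for how far the two forming bonds have come at the saddle point, and eight of ten lie between 21% and 31%; here it is 24% on the mean: this step lies inside that span. Of these steps the half with a reaction energy of -23.1 kcal/mol or under has its saddle points at a median of 23%, the other half at 27%: in this class the bonds have come less far at the saddle points of the more downhill steps; this step is of the more downhill half. Its class beside two others computed alike, in the order of their median reaction energies; each gives that median and the median of how far the bonds have come at the saddle points: a 1,3-dipolar cycloaddition of a nitrile sulfide to an alkene, 662 steps: -34.8 kcal/mol, 27%; this step's class, 91 steps: -23.1 kcal/mol, 24%; a [1,5]-sigmatropic shift of an acyl group around a cyclopentadiene ring, 97 steps: -1.7 kcal/mol, 50%. Within 7 points of the median of this step's class: there lie eight of ten or more of its steps, and so much a next step of the class has to allow for; less far the more downhill that next step is. At the more reliable ωB97M-V/def2-TZVP the median reaction energy for the 1,3-dipolar cycloaddition of a nitrile sulfide to an alkene would be about -45 kcal/mol in place of -34.8 kcal/mol.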